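Notes on this one, for later. The forecaster could see the structures, the bonds that change, the level and the medium. It could see no number of the calculation. The step as drawn: `Cl[C:1]#[N+:9][N-:2]c1ccccc1.COCC[C:8]#[CH:5]>>COCC[c:8]1[n:2](-c2ccccc2)[n:9][c:1](Cl)[cH:5]1`. As drawn, from left to right, this step is a 1,3-dipolar cycloaddition of a nitrile imine to an alkyne. Partner A is `Cl[C:1]#[N+:9][N-:2]c1ccccc1`, which bears C1, N2 and N9, and partner B is `[CH:5]#[C:8]CCOC`, which bears C5 and C8.

Reading the drawing: C1 carries the chlorine, N2 carries the phenyl ring, and N9 links the two. C5 is the terminal alkyne carbon with its hydrogen, and C8 bears the methoxyethyl chain. Two bonds form, C1-C5 and N2-C8, and the product has a five-membered ring made of C1, N9, N2, C8 and C5.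

The forecaster reasoned that the chlorine should make C1 the more reactive end of the dipole. The forecaster judged C5 to be the more accessible alkyne carbon. The forecaster concluded that C1-C5 should have the shorter distance at the transition state, with N2-C8 the longer of the two. The forecaster thought that the dipole should be quite reactive. It argued that the alkyne should neither strongly activate nor strongly deactivate. The forecaster inferred a value for the barrier from those two judgements. The forecaster also argued that closing the ring should be strongly exothermic. It reasoned that this driving force should place the transition state early, with long forming bonds.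

Now the saddle point, starting at the chlorine end of the dipole, where the calculation finds a C1-C5 distance of 2.32 Å at the transition state. The forecast of 2.22 Å for C1-C5 is 0.10 Å shorter than the calculated value and counts as a hit. At the phenyl end the optimised structure has an N2-C8 distance of 2.67 Å. The forecast of 2.60 Å for N2-C8 is 0.07 Å shorter than the calculated value and counts as a hit. For scale, the finished ring has a C1-C5 distance of 1.42 Å at the product end of the path and an N2-C8 distance of 1.38 Å. The saddle point itself carries a single imaginary frequency of 281i cm-1. Of the stretching of the two forming bonds in the imaginary mode, C1-C5 makes up 74%.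

Next question: how far have the bonds come? The charges are IAO charges and the bond orders are of Wiberg's kind, in the IAO basis, at B3LYP-D3(BJ)/def2-SVP. The two new links stand at a C1-C5 bond order of 0.21 at the transition state and an N2-C8 bond order of 0.12. Inside the two partners the same structure has an N9-N2 bond order of 1.43, a C1-N9 bond order of 2.00 and a C5-C8 bond order of 2.67. C1-C5 has made 16% of its change in bond order, and N2-C8 has made 9% of its change in bond order. The two forming bonds have made 13% of their change in bond order on average, with a synchronicity of 0.75 at the transition state. The path runs in one stage. Along the path C1-C5 changes before N2-C8. The blind forecast that the transition state would be early holds: the transition state is early.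

Frontier orbitals of the separate molecules come next. Here the calculation places the HOMO of partner A at -6.1 eV at B3LYP-D3(BJ)/def2-SVP and the LUMO of partner A at -2.4 eV at B3LYP-D3(BJ)/def2-SVP. The alkyne has the HOMO of partner B at -7.0 eV at B3LYP-D3(BJ)/def2-SVP and the LUMO of partner B at 1.0 eV at B3LYP-D3(BJ)/def2-SVP. The gap from the HOMO of partner B to the LUMO of partner A at B3LYP-D3(BJ)/def2-SVP, 4.6 eV, is smaller than the gap from the HOMO of partner A to the LUMO of partner B at B3LYP-D3(BJ)/def2-SVP, 7.1 eV.

Now the energies. The level is B3LYP-D3(BJ)/def2-TZVP//B3LYP-D3(BJ)/def2-SVP in the gas phase, the energies are given in electronic energy and a barrier is counted from the complex of the two partners, unless something else is named. From one end of the path to the other there is a -99.5 kcal/mol reaction energy at B3LYP-D3(BJ)/def2-TZVP//B3LYP-D3(BJ)/def2-SVP in the gas phase, in electronic energy, between the minima at the two ends of the path. Then the cost of reshaping the molecules: the electronic distortion energy of partner B at B3LYP-D3(BJ)/def2-SVP in the gas phase, 4.6 kcal/mol, is smaller than that of partner A, 7.4 kcal/mol. Against that cost stands an electronic interaction energy of -11.4 kcal/mol between the two distorted partners at the transition state at B3LYP-D3(BJ)/def2-SVP in the gas phase. Last comes the height of the step, with a 7.1 kcal/mol barrier at B3LYP-D3(BJ)/def2-TZVP//B3LYP-D3(BJ)/def2-SVP in the gas phase, in electronic energy, above the complex of the two partners. The blind forecast of 11.0 kcal/mol for the barrier in electronic energy above the complex of the two partners at B3LYP-D3(BJ)/def2-TZVP//B3LYP-D3(BJ)/def2-SVP in the gas phase lies 3.9 kcal/mol over the calculated value.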